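`C[B:4](C)[C@H:9]1[CH:2]=[CH:5][CH:3]=[C:8]1c1ccncc1`

The five-membered ring of the reactant carries its two substituents on neighbouring carbons: a dimethylboryl group on the saturated C9, and a pyridine ring on C8. The other neighbour of C9, namely C2, bears hydrogen alone. The reaction as drawn is `C[B:4](C)[C@H:9]1[CH:2]=[CH:5][CH:3]=[C:8]1c1ccncc1>>C[B:4](C)[C@@H:2]1[CH:9]=[C:8](c2ccncc2)[CH:3]=[CH:5]1`. B4-C2 forms and B4-C9 breaks, while the pyridine ring stays on C8. Around the ring, C9-C8 and C5-C3 each rise to a double bond, and C2-C5 and C3-C8 each drop to a single bond. The step drawn here, read from left to right, is a [1,5]-sigmatropic shift of a boryl group around a cyclopentadiene ring.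

The saddle point and the minima on both sides were optimised at B3LYP-D3(BJ)/def2-SVP in the gas phase, and each further level in this discussion is a single point on those structures. Two questions remain open. How high does the saddle point stand above the reactant, and how far does that figure differ from one level to another? Barriers are counted from the reactant at its lowest located minimum; unless something else is named they are given in electronic energy, in the gas phase, at B3LYP-D3(BJ)/def2-SVP. The reference figure for this boryl group is a barrier of 5.3 kcal/mol in electronic energy above the reactant at its lowest located minimum at B3LYP-D3(BJ)/def2-SVP in the gas phase. Beside it stands a reaction energy in electronic energy between the separate, relaxed molecules of the two sides at B3LYP-D3(BJ)/def2-SVP in the gas phase that comes to 2.7 kcal/mol.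

The series of single points opens with a barrier of 4.6 kcal/mol in electronic energy above the reactant at its lowest located minimum at B3LYP/6-31G(d)//B3LYP-D3(BJ)/def2-SVP in the gas phase. The two ends of the step are then separated by a reaction energy in electronic energy between the separate, relaxed molecules of the two sides at B3LYP/6-31G(d)//B3LYP-D3(BJ)/def2-SVP in the gas phase that comes to 1.2 kcal/mol. In terms of the reference, going from B3LYP-D3(BJ)/def2-SVP to B3LYP/6-31G(d)//B3LYP-D3(BJ)/def2-SVP, in electronic energy in the gas phase, moves the barrier, counted from the reactant at its lowest located minimum, by 0.7 kcal/mol, which counts as about the same.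

The next basis set brings a barrier of 6.0 kcal/mol in electronic energy above the reactant at its lowest located minimum at B3LYP-D3(BJ)/def2-TZVP//B3LYP-D3(BJ)/def2-SVP in the gas phase. For the two sides of the step, the calculation has a reaction energy in electronic energy between the separate, relaxed molecules of the two sides at B3LYP-D3(BJ)/def2-TZVP//B3LYP-D3(BJ)/def2-SVP in the gas phase that comes to 2.5 kcal/mol. Again set against the reference, going from B3LYP-D3(BJ)/def2-SVP to B3LYP-D3(BJ)/def2-TZVP//B3LYP-D3(BJ)/def2-SVP, in electronic energy in the gas phase, moves the barrier, counted from the reactant at its lowest located minimum, by 0.7 kcal/mol, which counts as about the same.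

A different functional on the basis set of the optimisation yields a barrier of 4.5 kcal/mol in electronic energy above the reactant at its lowest located minimum at ωB97X-D/def2-SVP//B3LYP-D3(BJ)/def2-SVP in the gas phase. The step itself carries a reaction energy in electronic energy between the separate, relaxed molecules of the two sides at ωB97X-D/def2-SVP//B3LYP-D3(BJ)/def2-SVP in the gas phase that comes to 2.4 kcal/mol. Going from B3LYP-D3(BJ)/def2-SVP to ωB97X-D/def2-SVP//B3LYP-D3(BJ)/def2-SVP, in electronic energy in the gas phase, moves the barrier, counted from the reactant at its lowest located minimum, by 0.8 kcal/mol, which counts as about the same.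

That same functional on its second basis set supplies a barrier of 5.1 kcal/mol in electronic energy above the reactant at its lowest located minimum at ωB97X-D/def2-TZVP//B3LYP-D3(BJ)/def2-SVP in the gas phase. Its companion figure for the two sides is a reaction energy in electronic energy between the separate, relaxed molecules of the two sides at ωB97X-D/def2-TZVP//B3LYP-D3(BJ)/def2-SVP in the gas phase that comes to 2.2 kcal/mol. Going from B3LYP-D3(BJ)/def2-SVP to ωB97X-D/def2-TZVP//B3LYP-D3(BJ)/def2-SVP, in electronic energy in the gas phase, moves the barrier, counted from the reactant at its lowest located minimum, by 0.2 kcal/mol, which counts as about the same.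

One further level closes the series, and for the migration of boron from C9 to C2 it returns a barrier of 3.8 kcal/mol in electronic energy above the reactant at its lowest located minimum at M06-2X/6-311+G(d,p)//B3LYP-D3(BJ)/def2-SVP in the gas phase. Its entry for the two sides of the step is a reaction energy in electronic energy between the separate, relaxed molecules of the two sides at M06-2X/6-311+G(d,p)//B3LYP-D3(BJ)/def2-SVP in the gas phase that comes to 2.2 kcal/mol. Here, going from B3LYP-D3(BJ)/def2-SVP to M06-2X/6-311+G(d,p)//B3LYP-D3(BJ)/def2-SVP, in electronic energy in the gas phase, lowers the barrier, counted from the reactant at its lowest located minimum, by 1.5 kcal/mol.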